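Which atoms of the two molecules join, and which bonds change, in the step `CC(=O)[N-:4][N+:6](C)=[CH2:5].C[Se][CH:9]=[CH2:1]>>C[Se][C@H:9]1[CH2:5][N:6](C)[N:4](C(C)=O)[CH2:1]1`?

In `[CH2:5]=[N+:6](C)[N-:4]C(C)=O`, the acetyl group sits on N4, which carries the negative formal charge. Next to it stands N6, with a methyl group and the positive formal charge, and N6 is double-bonded to C5, a methylene carbon with two hydrogens. In `[CH2:1]=[CH:9][Se]C`, the methylseleno group sits on C9, which bears one hydrogen and is double-bonded to C1, the terminal methylene carbon.

The step drawn here, read from left to right, is a 1,3-dipolar cycloaddition of an azomethine imine to an alkene.

The termini of the dipole are C5 and N4, and those of the alkene are C9 and C1. C5-C9 forms, joining the methylene carbon of the dipole to the selenium-bearing carbon of the alkene. N4-C1 forms, joining the acylated nitrogen to the terminal carbon of the alkene. C5-N6 drops to a single bond, and C9-C1 drops to a single bond. The product, `C[Se][C@H:9]1[CH2:5][N:6](C)[N:4](C(C)=O)[CH2:1]1`, has a new five-membered ring of two adjacent nitrogens and three carbons. N4 and N6 are neutral there, and C9 is a drawn stereocentre bearing the methylseleno group, one hydrogen, C5 and C1.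

The two barriers are taken from the separated molecules; one level serves throughout, B3LYP-D3(BJ)/def2-SVP, for geometries and harmonic frequencies too; free energies are for ideal gases at 1 atm each, 298.15 K; in this class two molecules meet at the saddle point. Three terms lead from the electronic barrier to the free energy of activation: zero-point energy, thermal enthalpy, and minus the temperature times the entropy, each as a change. This step has an electronic barrier of 6.0 kcal/mol; in free energy it stands at 20.0 kcal/mol: a correction of +14.0 kcal/mol. The entropy term alone comes to +13.1 kcal/mol: at the saddle point two molecules move as one unit, and free motion has turned into vibration. +14.6 kcal/mol is the median correction over 101 of the class's steps, and +13.8 kcal/mol to +15.4 kcal/mol holds four in five of them; the step told here lies inside that range. With only the electronic barrier of a further step in hand: add 14.6 kcal/mol, keep 0.8 kcal/mol as margin; at least four of five counted steps lay inside. Checked on this step itself: 20.6 kcal/mol from the rule, 20.0 kcal/mol from the calculation, a distance of 0.6 kcal/mol, inside the margin.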